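Let us start with what the drawing tells us. The reactant is `C[C:7](C)(O)[CH:8]1[C-:9]=[NH+:3]C=[CH:6]1`, a five-membered ring with one nitrogen. C8 is the one ring carbon drawn with four single bonds; it carries a hydrogen and the side group at C7, and C7 itself bears two methyl groups and a hydroxyl group. On one side of C8 sits C9, drawn with a formal negative charge and doubly bonded to N3, which holds the formal positive charge and a hydrogen. On the other side of C8 sits C6, part of a carbon-carbon double bond.

The product is `C[C:7](C)(O)[c:9]1[nH:3]c[cH:6][cH:8]1`. The side group now sits on C9, next to N3, and the formal charges are gone. So we read the change directly: C7-C8 breaks and C7-C9 forms. The whole substituent at C7 walks from one ring carbon to its neighbour. At the saddle point the reacting atoms C7, C8 and C9 form a ring of three atoms.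

Now the questions we want answered. How high is the climb for such a shift? And how much does that number move when we keep the structures and change only the level?

Before any energy goes on the board, we fix our convention: the level is B3LYP-D3(BJ)/def2-SVP in the gas phase and the energies are given in electronic energy, unless something else is named; a barrier is counted from the minimum at the reactant end of the path.

For the climb at the geometry's own level we write a barrier in electronic energy above the minimum at the reactant end of the path at B3LYP-D3(BJ)/def2-SVP in the gas phase that comes to 28.6 kcal/mol. Single points on these structures come next, and there we write a barrier in electronic energy above the minimum at the reactant end of the path at B3LYP/def2-SVP//B3LYP-D3(BJ)/def2-SVP in the gas phase that comes to 29.5 kcal/mol. The third level on our board returns a barrier in electronic energy above the minimum at the reactant end of the path at ωB97M-V/def2-TZVP//B3LYP-D3(BJ)/def2-SVP in the gas phase that comes to 32.8 kcal/mol.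

What about the energy between the two ends of the path? The geometry's own level yields a -56.0 kcal/mol reaction energy in electronic energy between the minima at the two ends of the path at B3LYP-D3(BJ)/def2-SVP in the gas phase. Next on the board stands a -56.8 kcal/mol reaction energy in electronic energy between the minima at the two ends of the path at B3LYP/def2-SVP//B3LYP-D3(BJ)/def2-SVP in the gas phase. The third entry is a -51.7 kcal/mol reaction energy in electronic energy between the minima at the two ends of the path at ωB97M-V/def2-TZVP//B3LYP-D3(BJ)/def2-SVP in the gas phase.

Now we set each barrier against the one at the geometry's own level, in the same order. In electronic energy in the gas phase, the change from B3LYP-D3(BJ)/def2-SVP to B3LYP/def2-SVP//B3LYP-D3(BJ)/def2-SVP moves the barrier, counted from the minimum at the reactant end of the path, by 0.9 kcal/mol, which counts as about the same. For the third level, in electronic energy in the gas phase, the change from B3LYP-D3(BJ)/def2-SVP to ωB97M-V/def2-TZVP//B3LYP-D3(BJ)/def2-SVP raises the barrier, counted from the minimum at the reactant end of the path, by 4.2 kcal/mol.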